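Notes to self on this step. All the forecaster could see was the drawing, the bonds that change, the level, the medium and what was asked; it saw no number of the calculation. The drawing is this: `c1ccc([CH:7]=[N+:4]=[N-:3])cc1.COC(=O)OC[C:1]#[CH:9]>>COC(=O)OC[C:1]1=[CH:9][N:3]=[N:4][C@H:7]1c1ccccc1`. The step drawn here, read from left to right, is a 1,3-dipolar cycloaddition of a diazo compound to an alkyne. Partner A is `[N-:3]=[N+:4]=[CH:7]c1ccccc1`, which bears N3, N4 and C7, and partner B is `[CH:9]#[C:1]COC(=O)OC`, which bears C1 and C9.

Reading the labels: in partner A, C7 carries the phenyl group and one hydrogen and is joined to N4, and N4 is joined to the end nitrogen N3. As drawn, N4 bears the formal plus and N3 the formal minus. In partner B, C1 and C9 are the two ends of the triple bond. C9 carries a hydrogen, and C1 carries the methylene group that links to the carbonate. Two bonds form, C7-C1 and N3-C9, and they tie the two ends of the chain C7, N4, N3 to the two alkyne carbons. Nothing leaves, and every atom of both partners stays in the product. The product holds a ring of five atoms: C1, C9, N3, N4 and C7. C7-N4 drops to a single bond. The triple bond between C1 and C9 ends as a double bond in the ring, and the ring is drawn with a double bond between N3 and N4.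

The forecaster reasoned that the diazo compound would react as a nucleophilic dipole. It reasoned that the highest occupied orbital of the dipole should have its largest coefficient on C7. The forecaster thought that the phenyl group on C7 should spread the charge on that carbon, and that this should make the dipole a somewhat weaker nucleophile and push the barrier up moderately. It thought that the carbonate should lower the alkyne orbitals only slightly, since it should act through induction alone. The forecaster concluded that the barrier should be typical of a diazo compound meeting a mildly activated alkyne. It expected C7-C1 to be the shorter of the two new bonds at the transition state and N3-C9 the longer, since a nucleophilic dipole should make the step asynchronous. It judged that the step should be strongly exothermic and that the alkyne should be stiff. The forecaster concluded that the transition state should be early.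

Now the calculation. The path runs in one stage. What do the frontier orbitals of the two separate partners look like? Partner A has the HOMO of partner A at -5.6 eV at B3LYP-D3(BJ)/def2-SVP and the LUMO of partner A at -1.7 eV at B3LYP-D3(BJ)/def2-SVP. Partner B has the HOMO of partner B at -7.7 eV at B3LYP-D3(BJ)/def2-SVP and the LUMO of partner B at 0.3 eV at B3LYP-D3(BJ)/def2-SVP. Pairing them across gives this: the gap from the HOMO of partner A to the LUMO of partner B at B3LYP-D3(BJ)/def2-SVP, 5.9 eV, and the gap from the HOMO of partner B to the LUMO of partner A at B3LYP-D3(BJ)/def2-SVP, 6.0 eV, are about the same.

What does it cost to bend each partner into its transition-state shape? The setting, unless another is named: electronic energy, ωB97M-V/def2-TZVP//B3LYP-D3(BJ)/def2-SVP, the gas phase, with a barrier measured from the complex of the two partners. The electronic distortion energy of partner A at B3LYP-D3(BJ)/def2-SVP in the gas phase, 18.2 kcal/mol, is larger than that of partner B, 11.5 kcal/mol. Set against those costs stands an electronic interaction energy of -20.0 kcal/mol between the two distorted partners at the transition state at B3LYP-D3(BJ)/def2-SVP in the gas phase. The 18.2 kcal/mol of electronic energy to distort partner A, the 11.5 kcal/mol of electronic energy to distort partner B and the electronic interaction energy of -20.0 kcal/mol between them add up to the barrier of 9.7 kcal/mol in electronic energy above the separated molecules at B3LYP-D3(BJ)/def2-SVP in the gas phase.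

How high is the step itself? Counted from the complex, the calculation arrives at a barrier that comes to 21.2 kcal/mol in electronic energy above the complex of the two partners at ωB97M-V/def2-TZVP//B3LYP-D3(BJ)/def2-SVP in the gas phase. The blind forecast of 16.0 kcal/mol for the barrier in electronic energy above the complex of the two partners at ωB97M-V/def2-TZVP//B3LYP-D3(BJ)/def2-SVP in the gas phase turned out 5.2 kcal/mol too low. And the step as a whole? The calculation puts a reaction energy that comes to -50.0 kcal/mol in electronic energy between the minima at the two ends of the path at ωB97M-V/def2-TZVP//B3LYP-D3(BJ)/def2-SVP in the gas phase on it.

How long are the two new bonds? The optimised path has C7-C1 measuring 1.50 Å at the product end of the path and C7-C1 measuring 2.27 Å at the transition state. The forecast of 2.22 Å for C7-C1 turned out 0.05 Å too short, which counts as a hit. On the nitrogen side of the ring the path shows N3-C9 measuring 1.43 Å at the product end of the path and N3-C9 measuring 2.25 Å at the transition state. The forecast of 2.45 Å for N3-C9 turned out 0.20 Å too long.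

Next, the electrons. Charges are IAO charges and bond orders are Wiberg bond orders in the IAO basis, at B3LYP-D3(BJ)/def2-SVP. For the two new bonds, the bond order of C7-C1 at the transition state, 0.29, and that of N3-C9, 0.28, are about the same. What about the other bonds that the path touches? The computed structure has a bond order of 1.26 for C7-N4 at the transition state, a bond order of 2.55 for C1-C9 and a bond order of 2.28 for N3-N4.

And where does the charge sit on the four atoms at the ends of the new bonds? C7 carries -0.23 e on C7 at the reactant end of the path and then -0.13 e on C7 at the transition state. N3 has -0.13 e on N3 at the reactant end of the path and then -0.08 e on N3 at the transition state. On the alkyne side, C1 has -0.03 e on C1 at the reactant end of the path and then -0.07 e on C1 at the transition state. C9 has -0.21 e on C9 at the reactant end of the path and then -0.23 e on C9 at the transition state.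

How far have the new bonds come? C7-C1 has covered 29% of the way to its product bond order, and N3-C9 has covered 25% of the way to its product bond order. On average the two forming bonds stand at 27% of their change in bond order. As for the look of the transition state, the blind forecast that the transition state would be early holds: the transition state is early.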